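`Cl[C:2]1=[CH:9][CH:6]=[CH:3]C1.C[CH:8]=[O:4]>>C[C@H:8]1[C@@H:3]2C[C@@:2](Cl)([CH:9]=[CH:6]2)[O:4]1`

`Cl[C:2]1=[CH:9][CH:6]=[CH:3]C1.FC(F)(F)[CH:8]=[O:4]>>FC(F)(F)[C@H:8]1[C@@H:3]2C[C@@:2](Cl)([CH:9]=[CH:6]2)[O:4]1`

The two reactions shown share their class: either one, taken from left to right as drawn, is a hetero-Diels-Alder reaction of a diene with a heterodienophile.

The methyl member and the trifluoromethyl member share the five-membered ring on the left-hand side: C2 bears the chlorine, C2-C9 and C3-C6 are drawn double, C6-C9 is drawn single, and a methylene carbon links C3 back to C2. Beside this ring stands an aldehyde in each member, its carbon C8 drawn double to O4. The right-hand side of each member is one bridged bicyclic molecule. Two bonds form, C3-C8 and C2-O4, and they close a ring of six atoms: C2, C9, C6, C3, C8 and O4. C2-C9, C3-C6 and C8-O4 each drop to a single bond, and C6-C9 rises to a double bond. The two members differ in one group: a methyl group in the methyl member, a trifluoromethyl group in the trifluoromethyl member. On the left-hand side this group sits on C8, the aldehyde carbon. On the right-hand side it sits on the same C8, which is now singly bonded to O4 and bonded to C3 through the new bond. The group therefore stands directly on an atom whose bonds change.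

The four numbers rest on the structures optimised at B3LYP-D3(BJ)/def2-SVP, on which the harmonic frequencies are computed at the same level; the four reaction energies are computed at B3LYP-D3(BJ)/def2-SVP for the gas phase; lower means more negative or less positive, and a lower member is named only where the two differ by more than 1.0 kcal/mol; right-hand side less left-hand side, taken between the separate, relaxed molecules of the two sides: that is either member's reaction energy; a molecule's zero-point-corrected energy takes in, beside the electronic energy, the energy that its harmonic vibrations keep at absolute zero. In electronic energy, -9.0 kcal/mol is computed as the reaction energy of the methyl member, -17.6 kcal/mol as that of the trifluoromethyl member: the trifluoromethyl member is lower in reaction energy by 8.6 kcal/mol. The methyl member has a reaction energy of -4.0 kcal/mol in the zero-point-corrected energy, the trifluoromethyl member one of -13.1 kcal/mol; the difference comes to 9.1 kcal/mol, and the lower value belongs to the trifluoromethyl member. Subtracting the methyl member's reaction energy from the trifluoromethyl member's gives the energy of a formal exchange: the trifluoromethyl member's reaction forwards, the methyl member's backwards. From electronic energy to the zero-point-corrected energy, +5.0 kcal/mol is the shift of the methyl member's reaction energy and +4.5 kcal/mol that of the trifluoromethyl member's; the difference between the two changes by 0.5 kcal/mol, from -8.6 kcal/mol to -9.1 kcal/mol. From 470 reactions of this class 479 pairs were formed and counted: this change of the kind of energy shifts a reaction energy by 5.2 kcal/mol and the difference within a pair by 0.2 kcal/mol, median sizes; in eight pairs out of ten the difference changes by at most 0.4 kcal/mol; 337 pairs can be ranked in electronic energy, and in the zero-point-corrected energy the ranking is unchanged in 329, reversed in none and lost, as too close, in 8; that count includes this pair. Looking ahead to the next pair of this class, the difference in electronic energy is kept as the estimate in the zero-point-corrected energy, with 0.4 kcal/mol either way covering eight cases out of ten; in 329 of the 337 ranked pairs the lower member stays the same; for a single reaction energy the median shift is 5.2 kcal/mol, two times the difference's 0.2 kcal/mol or more; the 0.4 kcal/mol reflects how the differences scatter, not how accurate the harmonic treatment is. This pair's own difference changes by 0.5 kcal/mol between the two settings, outside the rule's 0.4 kcal/mol; in electronic energy as in the zero-point-corrected energy, the lower reaction energy belongs to the trifluoromethyl member.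

How often such an estimate holds was counted on some computed cases of the class; for further cases it may hold less often.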